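Let us begin at the board with what sits on the atoms that react. One ketene, `CC(Cl)=[C:6]=[O:9]`, has C6 in the middle of its chain: O9 stands on one side of it, and on the other side stands a carbon bearing a methyl group and a chlorine. The other ketene, `O=[C:8]=[CH:5]C(F)(F)F`, has C8 in the middle of its chain, with an oxygen on one side and C5 on the other. C5 carries a hydrogen and a trifluoromethyl group. So the chlorine and the methyl group sit one atom away from C6, while the trifluoromethyl group sits directly on C5. Written out, the step runs `CC(Cl)=[C:6]=[O:9].O=[C:8]=[CH:5]C(F)(F)F>>C/C(Cl)=[C:6]1\[O:9][C:8](=O)[C@@H:5]1C(F)(F)F`. As drawn, from left to right, this step is a [2+2] cycloaddition of two ketenes to a 4-alkylidene beta-lactone (the diketene type).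

Now we read the right-hand side. The product holds a four-membered ring. Going round it we meet C6, O9, C8 and C5, and C5 closes back onto C6. C8 now bears a carbonyl oxygen, C5 still bears its hydrogen and its trifluoromethyl group, and C6 is doubly bonded to the carbon with the methyl group and the chlorine, outside the ring. Comparing the two sides, C5-C6 forms and C8-O9 forms, so each new bond joins one ketene to the other. C5-C8 drops to a single bond, and C6-O9 drops to a single bond.

Three things are open. How high is the barrier to this step? Where along the path does the transition state lie? And do C5-C6 and C8-O9 change together, or one after the other?

To answer these we count in one convention. Barriers are counted from the complex of the two partners; unless something else is named they are given in electronic energy, in the gas phase, at B3LYP-D3(BJ)/def2-SVP. We also need to say what a bond order is here. Bond orders are Wiberg bond orders in the IAO basis.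

We walk the path from the reactant end and keep two distances on the board, the one between C5 and C6 and the one between C8 and O9. Each is set beside its bond order. Our stop on the climb puts both in view: 23% into the stretch of the path in which the bonds change, the electronic energy at B3LYP-D3(BJ)/def2-SVP in the gas phase stands at 22.0 kcal/mol above the complex of the two partners; C5-C6 is 2.15 Å long (bond order 0.23), C8-O9 is 2.48 Å long (0.05).

Now the saddle point itself: how high does it stand? At that top the calculation finds a barrier in electronic energy above the complex of the two partners at B3LYP-D3(BJ)/def2-SVP in the gas phase that comes to 26.6 kcal/mol. Right beside it stands a barrier in electronic energy above the complex of the two partners at ωB97M-V/def2-TZVP//B3LYP-D3(BJ)/def2-SVP in the gas phase that comes to 26.3 kcal/mol. As for its place, the transition state comes at 41% of the stretch of the path in which the bonds change.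

Do the two new bonds change together, or one after the other? Along the path C5-C6 changes before C8-O9.

Beyond the saddle point we look at the same two distances again, each with its bond order: 51% into the stretch of the path in which the bonds change, the electronic energy at B3LYP-D3(BJ)/def2-SVP in the gas phase stands at 24.1 kcal/mol above the complex of the two partners; C5-C6 is 1.72 Å long (bond order 0.71), C8-O9 is 2.16 Å long (0.27). At 51% of that stretch the path is not yet at its end: the energy there lies 53.1 kcal/mol above the minimum at the product end of the path. In the calculation the step carries a -29.0 kcal/mol reaction energy in electronic energy between the minima at the two ends of the path at B3LYP-D3(BJ)/def2-SVP in the gas phase.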